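I start with what the forecaster could see. It had the two drawn molecules, the drawn product, the bonds that change, and the question. It had no geometry, no energy, no charge. I put myself in the same seat and read the drawing.

Partner A is `CC[C:5]#[N+:3][O-:8]`, which bears N3, C5 and O8, and partner B is `CO/[CH:7]=[CH:2]/C=O`, which bears C2 and C7. The whole step is `CC[C:5]#[N+:3][O-:8].CO/[CH:7]=[CH:2]/C=O>>CC[C:5]1=[N:3][O:8][C@H:7](OC)[C@H:2]1C=O`. In partner A the chain runs C5, N3, O8, with a formal plus on N3 and a formal minus on O8. In partner B, C7 carries the methoxy group and C2 carries the aldehyde group. C5-C2 forms. O8-C7 forms. The product is a ring of five atoms as drawn. The triple bond C5-N3 drops to a double bond, and the double bond C2-C7 drops to a single bond. That is all the drawing tells me.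

Now the forecast. The forecaster reasoned that the methoxy group pushes electron density into the alkene while the aldehyde group pulls it out. It reasoned that C2 should therefore be the end that C5 engages most strongly. To the forecaster, O8 was the weaker partner, and it thought that the methoxy group would make C7 reluctant to take the oxygen. The forecaster expected the carbon-carbon contact to be the tighter of the two at the saddle point. On the energy, the forecaster thought that the electronic cost would be small and that the loss of free motion would add to it. It reasoned that the complex of the two molecules should already have paid part of that penalty. The forecaster judged that both new bonds would still be long and that the reactant pi systems would be largely kept, so it expected an early transition state.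

I move to the calculation, geometry before energy. On the course of the reaction, the path has a single stage. At the saddle point the reacting atoms form a ring of five atoms, and the aldehyde carbonyl group lies s-trans to the reacting double bond C2-C7; the saddle point has a single imaginary frequency of 409i cm-1. I take the carbon-carbon contact next. The optimised structure has C5-C2 at 2.17 Å at the transition state. The forecast of 2.15 Å for C5-C2 is 0.02 Å shorter than the calculated value and counts as a hit. Then the oxygen end, where I find O8-C7 at 2.26 Å. For that distance, the forecast of 2.40 Å for O8-C7 is 0.14 Å longer than the calculated value and counts as a hit.

For scale I look at where these lengths end up. The finished ring shows C5-C2 at 1.52 Å at the product end of the path and O8-C7 at 1.44 Å.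

How far have the bonds come? I need a convention here: the charges are IAO charges and the bond orders are of Wiberg's kind, in the IAO basis, at B3LYP-D3(BJ)/def2-SVP. In those terms, C5-C2 has made 31% of its change in bond order at the transition state. Likewise, O8-C7 has made 25% of its change in bond order. Over both, the two forming bonds have made 28% of their change in bond order on average. The old pi bonds can be read the same way: the saddle point keeps a bond order of 2.12 for C5-N3 and a bond order of 1.42 for C2-C7. As to its place along the path, the blind forecast that the transition state would be early holds: the transition state is early.

Now the energies, and I fix the terms once: what follows is free energy (harmonic, 1 atm) at ωB97M-V/def2-TZVP on geometries from B3LYP-D3(BJ)/def2-SVP in the gas phase wherever nothing else is named, with each barrier counted from the complex of the two partners. I ask what each molecule pays to reach its shape at the saddle point. The breakdown is this: the 21.6 kcal/mol of electronic energy to distort partner A, the 7.6 kcal/mol of electronic energy to distort partner B and the electronic interaction energy of -23.0 kcal/mol between them add up to the barrier of 6.2 kcal/mol in electronic energy above the separated molecules at B3LYP-D3(BJ)/def2-SVP in the gas phase. The end of the path comes with a reaction energy of -33.0 kcal/mol in free energy (harmonic, 1 atm) between the minima at the two ends of the path at ωB97M-V/def2-TZVP//B3LYP-D3(BJ)/def2-SVP in the gas phase. What remains is the height of the climb itself. The calculation arrives at a barrier of 19.5 kcal/mol in free energy (harmonic, 1 atm) above the complex of the two partners at ωB97M-V/def2-TZVP//B3LYP-D3(BJ)/def2-SVP in the gas phase. Set against that number, the blind forecast of 19.0 kcal/mol for the barrier in free energy (harmonic, 1 atm) above the complex of the two partners at ωB97M-V/def2-TZVP//B3LYP-D3(BJ)/def2-SVP in the gas phase lies 0.5 kcal/mol under the calculated value and counts as a hit.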